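`n1ccc(-c2[nH:7][c:8](-[c:2]3[c:9]([CH2:10]C)ccc(Cl)[cH:6]3)[c:5](C(N)=[O:4])c2)nc1N`

Ethyl on the benzene ring, carboxamide on the pyrrole ring: these are the groups that flank the moving bond C2-C8 in this molecule, `n1ccc(-c2[nH:7][c:8](-[c:2]3[c:9]([CH2:10]C)ccc(Cl)[cH:6]3)[c:5](C(N)=[O:4])c2)nc1N`. Of the four atoms beside the axis, C9 bears a methylene carbon, C6 bears a hydrogen, C5 bears an acyl carbon and N7 bears a hydrogen. Further out, a chlorine sits on the benzene carbon bonded to C6, and an aminopyrimidine ring hangs from the pyrrole carbon bonded to N7. Coordinates and energies were computed with a neural network potential, OrbMol v2. Every bond stays in place from start to end, and the drawing is the same at both. The motion is a turn about the bond between two aromatic rings, through the flat form. Going through the plane brings C9 past N7 and C6 past C5. A second flat form, C9 beside C5, was left out.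

The forecaster counted two occupied flanking positions, the others being only N7-H7 and C6-H6, and reasoned that the pyrrole ring splayed its substituents outward and eased the crowding compared with a true biphenyl. The ethyl and carboxamide groups still seemed enough to push the rings well out of plane, against only a weak pull towards flatness from conjugation, perhaps with an amide hydrogen leaning towards the face of the benzene ring. The chosen flat form looked like the easier passage, as it paired ethyl with N7-H7 and H6 with the amide, whereas the alternative forced ethyl against the amide. Even so, the forecaster saw the methylene pressing through H10 on H7, although the ethyl could swing its methyl out of plane and leave only methylene hydrogens in contact. H6 also met the amide, which had to twist further from the pyrrole plane and lose some conjugation, or else offer O4 to H6 as a weak contact that offset part of the cost. The bond angles at C2 and C8 were expected to open and relieve the strain. The forecaster then added a moderate ortho-alkyl penalty, the amide penalty and the lost twist relaxation, and committed to a barrier on that sum.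

Now the calculation, geometry first. In the first minimum the angle between the two ring planes is about 80°, at the transition state 2°, in the second minimum about 65°. The guess for the twist at the start, 62°, lay about 18° too narrow. The dihedral angle C9-C2-C8-C5 is 177° at the saddle, and C2-C8 is 1.48 Å at all three points. Which contacts tighten at the crossing? Where C9 passes N7, H10···H7 closes to 1.75 Å in the transition state, and on the edge where C6 faces C5, the closest contact at the saddle point is H6···O4 at 2.09 Å. The angle C6-C2-C8 moves from 119° through 117° at the transition state to 119°. The potential stands in for ωB97M-V with def2-TZVPD. What does the crossing cost? The scale is gas-phase electronic energy, from the starting form. The path runs over a saddle point 7.5 kcal/mol above the start. The barrier belongs to a single initial conformer. The guess of 10.0 kcal/mol for the barrier lay 2.5 kcal/mol too high. End minus start is 0.8 kcal/mol, too little to call one the lower.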